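How much does the barrier of this step depend on the kind of calculation, and what should I allow for on a next step of its class?

Let us read the drawing, starting with the groups on and next to the reacting atoms: `COC(=O)[C:6]1=[C:1](F)[C@@H:8]2CC[C@H:2]1[C:7]2=[O:3]>>COC(=O)[C:6]1=[CH:2]CC[CH:8]=[C:1]1F.[C-:7]#[O+:3]`.

As drawn, from left to right, this step is a cheletropic loss of carbon monoxide from a cyclic ketone to a diene.

The ketone carbon C7 carries O3 through a double bond and has two carbon neighbours, the bridgehead atoms C8 and C2. Each bridgehead bears one hydrogen. Next to C8 stands C1, which bears the fluorine. Next to C2 stands C6, which bears the methyl ester group. C1 and C6 are joined by the carbon-carbon double bond of the reactant. A bridge of two unsubstituted methylene groups also links C8 to C2. Counting around C1, C6, C2, the two methylene carbons and C8 gives a six-membered ring, and C7 spans that ring from C8 to C2, so the reactant is bicyclic, with the ketone as its one-carbon bridge.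

Now the changes. Two bonds break, C8-C7 and C2-C7, and these are the two bonds that hold C7 in the skeleton. C7 and O3 leave as one unit, carbon monoxide, drawn with a triple bond between them and with formal charges of minus on C7 and plus on O3. In the ring, C8-C1 rises to a double bond, C6-C2 rises to a double bond, and C1-C6 drops to a single bond. The product `COC(=O)C1=CCCC=C1F` is a six-membered ring holding a new diene, with the fluorine and the ester group on its two inner carbons and one hydrogen on each of its end carbons.

Gas phase, electronic energies, barriers from the reactant at its lowest located minimum; the geometries come from B3LYP-D3(BJ)/def2-SVP.

The barrier of this step: 33.8 kcal/mol at B3LYP-D3(BJ)/def2-SVP; 36.7 kcal/mol at ωB97M-V/def2-TZVP; the move, +2.9 kcal/mol.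

The 378 steps of its class computed alike show +2.5 kcal/mol in the median for that change, eight of ten between +1.2 kcal/mol and +3.4 kcal/mol: this step lies inside that span.

What to allow for on a next step of this class computed alike: 1.3 kcal/mol around the barrier at B3LYP-D3(BJ)/def2-SVP with the class's median added, as in eight of ten or more of these steps.

On this step itself 33.8 kcal/mol with the median added gives 36.3 kcal/mol, 0.4 kcal/mol from the 36.7 kcal/mol at ωB97M-V/def2-TZVP: within that allowance.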